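What exactly comes apart in this sulfur ring, and what stands on each side of the step?

Let's read the groups on the reacting atoms straight off the drawing: `O=[S@:2]1[CH2:3][CH:6]=[CH:7][C@H:5](c2ccoc2)[O:4]1>>O=[S:2]=[O:4].c1cc(/[CH:5]=[CH:7]\[CH:6]=[CH2:3])co1`.

As drawn, from left to right, this step is a retro-hetero-Diels-Alder loss of sulfur dioxide from a sultine to a diene.

On the left stands one molecule, a six-membered ring of S2, C3, C6, C7, C5 and O4, with a double bond between C6 and C7. S2 carries a further oxygen outside the ring, doubly bonded to it. C3 is a methylene group. C5 bears one hydrogen and a furan ring, attached through a beta carbon of the furan. S2 and C5 are the two stereocentres of this molecule, and the product side has neither.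

On the right stand two molecules. One is sulfur dioxide, built from S2, O4 and the oxygen that was already doubly bonded to S2. The other is an open diene with the carbon chain C3, C6, C7, C5: C3 is now its methylene end, and the furan ring stands at its other end, on C5. The double bond at that end is drawn Z.

C3-S2 breaks and C5-O4 breaks, and these are the two bonds gone from the ring. The new bonds on the product side are double bonds: C3-C6 rises to a double bond, C7-C5 rises to a double bond and O4-S2 rises to a double bond, while C6-C7 drops to a single bond.

Both reaction energies are differences between the separate, relaxed molecules of the two sides, product side less reactant side; everything here is at B3LYP-D3(BJ)/def2-SVP in the gas phase, the geometries and harmonic frequencies too; throughout this class one molecule becomes two; each species counts as an ideal gas at 1 atm, 298.15 K.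

The correction of this step is -15.8 kcal/mol: its reaction energy is 11.3 kcal/mol in electronic energy and -4.5 kcal/mol in free energy.

-13.8 kcal/mol is the entropy term by itself: splitting one molecule into two trades vibration for translation and rotation; the remaining -2.0 kcal/mol of the correction comes from zero-point energy and thermal enthalpy.

Class aside, over 8,144 computed steps in which one molecule becomes two, none larger than 24 non-hydrogen atoms, -15.1 kcal/mol is the median correction, and from -17.1 kcal/mol to -13.3 kcal/mol lie four in five; so a step of no known class is estimated by its electronic reaction energy less 15.1 kcal/mol, with 2.0 kcal/mol as the margin. The margin is too narrow for some kinds of splitting, though, which take off about 18 kcal/mol.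

Within the class, over 326 counted steps, the correction has its median at -16.3 kcal/mol; -17.0 kcal/mol to -15.7 kcal/mol holds four of five; this step lies inside that range.

For a further step of the class: take 16.3 kcal/mol off its electronic reaction energy to obtain the one in free energy; margin 0.7 kcal/mol (how far that range reaches from its median); the two margins come from how far the corrections scatter; the error of the level itself is in neither.

The coarser rule, worked on this step, gives -3.8 kcal/mol where the calculation has -4.5 kcal/mol: 0.7 kcal/mol apart, inside the coarser rule's margin of 2.0 kcal/mol.

With the class known, 11.3 kcal/mol less 16.3 kcal/mol comes to -5.0 kcal/mol, which leaves 0.5 kcal/mol to the computed -4.5 kcal/mol, inside the class's margin of 0.7 kcal/mol; the nearer estimate is the class's.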